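Question: for the rearrangement `C=[C:5]1[C:1](=O)[CH:6]1[OH:2]>>C=[C:5]=[CH:6][C:1](=O)[OH:2]`, how does the barrier differ among the levels applied to the optimised saddle point and its minima?

Answer. The bonds to be made and broken are these: C1-O2 forms, while C1-C5 breaks and C6-O2 breaks. In the reactant `C=[C:5]1[C:1](=O)[CH:6]1[OH:2]` the carbons C5, C1 and C6 make up a three-membered ring. C5 carries a methylene group outside the ring, C1 is the carbonyl carbon, and C6 carries the hydroxyl oxygen O2. In the product `C=[C:5]=[CH:6][C:1](=O)[OH:2]` the ring is open. O2 now sits on C1, which turns the carbonyl group into a carboxylic acid group. C6-C5 rises to a double bond, so C5 stands in the middle of an allene unit. At the saddle point the reacting atoms C1, O2, C6 and C5 form a ring of four atoms. The hydroxyl group thus moves from one ring carbon to its neighbour while the ring opens.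

The saddle point and the minima on both sides of it were optimised at B3LYP-D3(BJ)/def2-SVP in the gas phase. Every other level is a single point on those geometries. As a convention for what comes next, unless something else is named, an energy here is an electronic energy at B3LYP-D3(BJ)/def2-SVP in the gas phase, and a barrier is counted from the minimum at the reactant end of the path.

What is open? How high is the barrier for this shift of the hydroxyl group? What does each change of level do to it? What does each level give for the reaction energy?

The shifts come before the barriers, each counted from the level of the geometries. With the same basis set, in electronic energy in the gas phase, the change from B3LYP-D3(BJ)/def2-SVP to B3LYP/def2-SVP//B3LYP-D3(BJ)/def2-SVP moves the barrier, counted from the minimum at the reactant end of the path, by 0.1 kcal/mol, which counts as about the same. For the next level, in electronic energy in the gas phase, the change from B3LYP-D3(BJ)/def2-SVP to M06-2X/def2-TZVP//B3LYP-D3(BJ)/def2-SVP raises the barrier, counted from the minimum at the reactant end of the path, by 2.3 kcal/mol. For the last of the three, in electronic energy in the gas phase, the change from B3LYP-D3(BJ)/def2-SVP to ωB97M-V/def2-TZVP//B3LYP-D3(BJ)/def2-SVP moves the barrier, counted from the minimum at the reactant end of the path, by 0.8 kcal/mol, which counts as about the same.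

Now the barriers themselves, in the same order of levels: the barrier in electronic energy above the minimum at the reactant end of the path in the gas phase, always with the saddle point and the minima on both sides as optimised at B3LYP-D3(BJ)/def2-SVP, comes to 54.3 kcal/mol at B3LYP-D3(BJ)/def2-SVP, 54.4 kcal/mol at B3LYP/def2-SVP, 56.6 kcal/mol at M06-2X/def2-TZVP and 53.5 kcal/mol at ωB97M-V/def2-TZVP.

The reaction energies stand apart, again level by level. At the level of the geometries the calculation finds a reaction energy of -47.1 kcal/mol in electronic energy between the minima at the two ends of the path at B3LYP-D3(BJ)/def2-SVP in the gas phase. The first single point yields a reaction energy of -47.2 kcal/mol in electronic energy between the minima at the two ends of the path at B3LYP/def2-SVP//B3LYP-D3(BJ)/def2-SVP in the gas phase. Next comes a reaction energy of -47.0 kcal/mol in electronic energy between the minima at the two ends of the path at M06-2X/def2-TZVP//B3LYP-D3(BJ)/def2-SVP in the gas phase. The series closes with a reaction energy of -47.6 kcal/mol in electronic energy between the minima at the two ends of the path at ωB97M-V/def2-TZVP//B3LYP-D3(BJ)/def2-SVP in the gas phase.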